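A: Two reactions as drawn: `O[CH:6]=[O:5].N[C:11]#[C:10]O>>N[C:11]1=[C:10](O)[CH:6](O)[O:5]1` and `[H]/[N:4]=[CH:8]/O.C1[CH2:7][CH:2]1[OH:1]>>O[CH:8]([NH2:4])[CH2:7]C[CH:2]=[O:1]`. How close to each other do the barriers of the ring closure of formic acid with an alkyne and of the opening of cyclopropanol onto an imine lie, in electronic energy and in the final free energy?

B: Start with the groups on C6, and then those on C10 and C11.

A: The first reaction takes `O[CH:6]=[O:5]`, which is formic acid. C6 carries a hydrogen, a hydroxyl group and the double bond to O5. Its partner is `N[C:11]#[C:10]O`, an alkyne with an amino group on C11 and a hydroxyl group on C10.

B: Name the bonds that join the alkyne carbons to formic acid.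

A: C10-C6 forms and C11-O5 forms. Two bonds form and none breaks. C6-O5 drops to a single bond. The alkyne's triple bond is drawn as a double bond in `N[C:11]1=[C:10](O)[CH:6](O)[O:5]1`.

B: The ring through O5 in the product, atom by atom, please.

A: O5, C11, C10 and C6 make a four-membered ring with one oxygen atom and one double bond between two carbon atoms. The amino group stays on C11 and the hydroxyl group on C10. C6 keeps its hydrogen and its hydroxyl group. At the saddle point the reacting atoms form a ring of four atoms. Every hydrogen sits at the end on the atom that held it at the start.

B: Now the hydroxyl group on C2.

A: In the second reaction `C1[CH2:7][CH:2]1[OH:1]` is cyclopropanol, a ring of three carbon atoms. C2 carries O1, and H1 sits on O1. C7 is a methylene group of the ring, and the third ring carbon is a methylene group too. The partner `[H]/[N:4]=[CH:8]/O` is an imine. C8 is joined to N4 by a double bond and carries a hydrogen and a hydroxyl group, and N4 carries one hydrogen.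

B: With C7-C2 a ring bond of cyclopropanol breaks.

A: Yes. C8-C7 forms and N4-H1 forms. C7-C2 breaks and O1-H1 breaks. C2-O1 rises to a double bond. C8-N4 drops to a single bond. At the saddle point the reacting atoms C8, C7, C2, O1, H1 and N4 form a ring of six atoms.

B: Describe the chain between C2 and C8 in the product.

A: `O[CH:8]([NH2:4])[CH2:7]C[CH:2]=[O:1]` is an open chain. C2 is now the carbon of an aldehyde group. Two methylene groups come next, and the one on the C8 side is C7. C8 carries a hydrogen, its hydroxyl group and an amino group, whose nitrogen is N4 and which holds H1.

B: Set the carbon-oxygen bonds and the rings of the two reactions side by side.

A: Each reaction makes one carbon-carbon bond and one bond to an oxygen or nitrogen atom. Each has a carbon-oxygen bond that changes between double and single, and the two run in opposite directions. Formic acid gives up its carbonyl group, while cyclopropanol ends with one. The first reaction ends with a ring that was absent at the start. The second reaction ends as a chain, and the ring it began with is gone. In the ring closure the hydrogens stay where they were, and in the ring opening one hydrogen changes its place. On the count of molecules and on the hydrogen, in the second reaction a hydrogen is among the atoms whose bonds form or break, in the first reaction none is; both start from two molecules and end as one.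

B: H1 is the atom to keep in view.

A: All barriers here stand at ωB97M-V/def2-TZVP on geometries from B3LYP-D3(BJ)/def2-SVP in the gas phase; each barrier is counted from the separated molecules. Zero-point and thermal terms come from a frequency calculation at B3LYP-D3(BJ)/def2-SVP, at 298.15 K. For the first reaction, in kcal/mol: 33.6 in electronic energy, 34.6 with zero-point energy, 33.4 as an enthalpy, 46.2 as a free energy (harmonic, 1 atm), 44.6 as a free energy (low modes after Grimme, 1 M). From electronic energy to free energy, the second reaction's barrier in kcal/mol reads 34.6 (electronic energy), 34.0 (zero-point energy added), 33.3 (enthalpy), 45.9 (free energy, harmonic, 1 atm), 44.2 (free energy, low modes after Grimme, 1 M). Moving the standard state from 1 atm to 1 M lowers both free-energy barriers by 1.9 kcal/mol at 298.15 K (RT ln 24.46): in each reaction two molecules become one saddle point. Apart from the standard state, the last step moves the first reaction's barrier by +0.3 and the second's by +0.2 kcal/mol: the low modes' treatment after Grimme.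

B: O1-H1 breaks and N4-H1 forms.

A: For the ring closure and the ring opening, adding zero-point energy moves the second reaction's barrier by -0.6 and the first reaction's by +1.0 kcal/mol: the second reaction's step is the lower by 1.6 kcal/mol.

B: Count the bonds to hydrogen, molecule by molecule.

A: Formic acid has two bonds to hydrogen and the alkyne three; the imine has three and cyclopropanol six. Off the same drawings, above 2,500 cm-1 the first reaction has five modes in the two separate molecules and five at the saddle point, the second nine and eight; in both the first count equals the number of bonds to hydrogen atoms.

B: O1-H1 is the bond to hydrogen that breaks.

A: Sorted into those to hydrogen and the rest, the modes above 2,500 cm-1 move the first reaction's barrier by -0.5 and the second's by -5.5 kcal/mol: the second reaction's part is the lower by 5.0 kcal/mol; all other modes together move the first's by +1.5 and the second's by +4.9 kcal/mol. As in 72 of 100 pairs of this kind, the reaction with a hydrogen among the atoms whose bonds form or break has the lower zero-point step. The modes above 2,500 cm-1 are the stretches of the bonds to hydrogen; in the second reaction the hydrogen whose bond breaks has no such stretch at the saddle point, and that stretch's zero-point energy comes off the barrier.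

B: Place the closure of the ring through O5 among its kin.

A: Among ring closures of its own make, the first reaction's zero-point step, +1.0 kcal/mol, lies between the first and the last tenth of the 346 reactions from two molecules with no hydrogen among the atoms whose bonds form or break, whose changing bonds close a ring of four: median +1.3, first and last tenth +0.5 and +2.3 kcal/mol. For the reaction that moves H1, -0.6 kcal/mol is the second reaction's zero-point step; the 229 reactions from two molecules, where a hydrogen goes from oxygen to nitrogen, have a median of -0.1, with the first tenth at -1.1 and the last at +1.3 kcal/mol: it lies between the two tenths.

B: Back to formic acid's ring closure and the opening of the cyclopropanol ring.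

A: Held side by side, in electronic energy and in free energy (low modes after Grimme, 1 M) alike the two barriers lie within 1.0 kcal/mol of each other.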